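`C/[N:6]=[CH:5]/[O:7][c:8]1cccc(-c2ncco2)c1`

A: Start with what sits where. N6 carries a methyl group and is double-bonded to C5, which carries one hydrogen and is also bonded to O7. O7 is bonded to C8, a carbon of a benzene ring, and an oxazole ring sits meta to C8 on that benzene ring.

B: Write the step out.

A: The step as drawn is `C/[N:6]=[CH:5]/[O:7][c:8]1cccc(-c2ncco2)c1>>C[N:6]([CH:5]=[O:7])[c:8]1cccc(-c2ncco2)c1`.

B: Which bonds change?

A: C8-N6 forms and C8-O7 breaks. O7-C5 rises to a double bond and C5-N6 drops to a single bond. The methyl group stays on N6, and the oxazole ring stays on the benzene ring. As drawn, from left to right, this step is a Chapman rearrangement.

B: What would one expect from these structures alone?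

A: The forecaster reasoned that the lone pair on N6 would attack C8 while C8-O7 would give way. It reasoned that C8 would be a poor electrophile with no strong para acceptor on the ring. It also reasoned that the oxazolyl group meta to C8 could help only weakly by induction.

B: Would that leave the step cheap?

A: The forecaster concluded that the step would be costly.

B: And the two bonds at C8?

A: The forecaster expected C8-N6 to change before C8-O7. It reasoned that the attack of nitrogen would drive the step, and that O7 would stay attached until bonding to N6 had built up.

B: What about the transition state and the shape of the path?

A: The forecaster pictured a transition state near the middle of the path, and it expected one stage with no intermediate.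

B: On what footing do the numbers stand?

A: Unless something else is named, an energy here is an electronic energy at B3LYP-D3(BJ)/def2-SVP in the gas phase and a barrier is counted from the minimum at the reactant end of the path. By bond order is meant the Wiberg bond order in the IAO basis, by charge the IAO charge.

B: Where does the transition state lie?

A: The transition state lies at 41% of the stretch of the path in which the bonds change. The blind forecast that the transition state would be central holds: early or late is judged here by the bond orders: on average the two forming and breaking bonds have come 46% of their way at the transition state (early under 40%, late over 60%), which makes it central; the place on the way, in per cent of the stretch, is a second measure.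

B: How high is the climb to it?

A: The calculation gives a barrier that comes to 43.8 kcal/mol in electronic energy above the minimum at the reactant end of the path at ωB97M-V/def2-TZVP//B3LYP-D3(BJ)/def2-SVP in the gas phase. Beside it stands a barrier that comes to 44.6 kcal/mol in electronic energy above the minimum at the reactant end of the path at B3LYP-D3(BJ)/def2-SVP in the gas phase. The blind forecast of 40.0 kcal/mol for the barrier in electronic energy above the minimum at the reactant end of the path at B3LYP-D3(BJ)/def2-SVP in the gas phase lies 4.6 kcal/mol under the calculated value.

B: Do C8-N6 and C8-O7 change together or one after the other?

A: At the transition state, C8-O7 and C8-N6 are about equally far along. As to the sequence, the blind forecast that C8-N6 would change before C8-O7 along the path stays open: the calculation does not settle it.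

B: How many stages does the path have?

A: The forecast that the path would run in one stage holds: the path runs in one stage.

B: Where do C8-N6 and C8-O7 stand beyond the transition state?

A: Along the computed path, at 51% of the stretch of the path in which the bonds change, the electronic energy at B3LYP-D3(BJ)/def2-SVP in the gas phase is 40.8 kcal/mol above the minimum at the reactant end of the path, with C8-N6 at 1.77 Å (bond order 0.67), C8-O7 at 1.87 Å (0.35).

B: And further along, at the same two bonds?

A: At 98% of that stretch the energy is -6.9 kcal/mol, with C8-N6 at 1.45 Å (bond order 0.96), C8-O7 at 2.42 Å (0.01). At 98% of that stretch the path is not yet at its end: the energy there lies 14.4 kcal/mol above the minimum at the product end of the path. In the calculation the step has a reaction energy of -21.3 kcal/mol in electronic energy between the minima at the two ends of the path at B3LYP-D3(BJ)/def2-SVP in the gas phase.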